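Notes to self on this step, opening with the frontier orbitals of the two partners in `CC(C)C[C:3]#[N+:7][CH2-:5].N#CC[N:2]=[CH2:1]>>CC(C)C[C:3]1=[N:7][CH2:5][N:2](CC#N)[CH2:1]1`. Partner A is `[CH2-:5][N+:7]#[C:3]CC(C)C`, which bears C3, C5 and N7, and partner B is `[CH2:1]=[N:2]CC#N`, which bears C1 and N2. Partner A has the HOMO of partner A at -5.3 eV at B3LYP-D3(BJ)/def2-SVP and the LUMO of partner A at -0.1 eV at B3LYP-D3(BJ)/def2-SVP. Partner B has the HOMO of partner B at -7.7 eV at B3LYP-D3(BJ)/def2-SVP and the LUMO of partner B at -0.9 eV at B3LYP-D3(BJ)/def2-SVP. Two pairings of these orbitals are open across the partners. Which pairing is the narrower? The gap from the HOMO of partner A to the LUMO of partner B at B3LYP-D3(BJ)/def2-SVP, 4.3 eV, is smaller than the gap from the HOMO of partner B to the LUMO of partner A at B3LYP-D3(BJ)/def2-SVP, 7.6 eV.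

The step drawn here, read from left to right, is a 1,3-dipolar cycloaddition of a nitrile ylide to an imine.

Now the drawing itself. Two bonds form, C3-C1 and C5-N2, while C1-N2 drops to a single bond and C3-N7 drops from a triple to a double bond. The product is a five-membered ring with two nitrogens in it. In partner A, N7 stands between C3 and C5, the two atoms that take the new bonds. In partner B, C1 and N2 are the atoms joined by the double bond. C3 carries the isobutyl group, N2 carries the cyanomethyl group, and C1 and C5 are methylene ends. What is open: how long are the two new bonds at the saddle point, and how far has each come? Does charge move between the partners, and in which direction? What does bending each partner cost? How high is the barrier, and where does the step end?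

The saddle point carries a single imaginary frequency of 217i cm-1, with lengths of 2.21 Å for C3-C1 and 2.61 Å for C5-N2 at the transition state. At the other end of the path stand C3-C1 at 1.52 Å at the product end of the path and C5-N2 at 1.47 Å. By bond order is meant the Wiberg bond order in the IAO basis, by charge the IAO charge, at B3LYP-D3(BJ)/def2-SVP. C3-C1 stands at 32% of its change in bond order at the transition state, and C5-N2 stands at 18% of its change in bond order. The two forming bonds have made 25% of their change in bond order on average, and the saddle point is early. For the imine double bond the calculation has a bond order of 1.66 for C1-N2 at the transition state.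

Back to the direction of charge flow across the partners. Partner A has given up 0.23 e of charge at the transition state, and partner B has taken up 0.23 e of charge at the transition state.

Now what it costs to bend each partner into shape. For the energies, unless something else is named, barriers are counted from the complex of the two partners and given in free energy (harmonic, 1 M), in the gas phase, at PBE0-D3(BJ)/def2-TZVP//B3LYP-D3(BJ)/def2-SVP. The electronic distortion energy of partner A at B3LYP-D3(BJ)/def2-SVP in the gas phase, 8.2 kcal/mol, is larger than that of partner B, 6.7 kcal/mol. Set against this cost stands an electronic interaction energy of -17.9 kcal/mol between the two distorted partners at the transition state at B3LYP-D3(BJ)/def2-SVP in the gas phase.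

How high is the climb, then? The calculation gives a 4.8 kcal/mol barrier in free energy (harmonic, 1 M) above the complex of the two partners at PBE0-D3(BJ)/def2-TZVP//B3LYP-D3(BJ)/def2-SVP in the gas phase. Where does the step end? It closes with a reaction energy of -59.0 kcal/mol in free energy (harmonic, 1 M) between the minima at the two ends of the path at PBE0-D3(BJ)/def2-TZVP//B3LYP-D3(BJ)/def2-SVP in the gas phase.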